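`Clc1ccc([C:4]#[N+:9][S-:7])cc1.CO[C:5]#[CH:3]`

Look at what sits on the reacting atoms. In one molecule C4 carries a phenyl ring with a chlorine para to the point of attachment, and C4 is tied by a triple bond to N9, which bears a formal plus charge and is bonded to S7 with its formal minus charge. You are looking at a nitrile sulfide. In the other molecule a methoxy group sits on C5, the triple bond runs from C5 to C3, and C3 carries one hydrogen: methoxyacetylene, a terminal alkyne. Here is the reaction with its labels: `Clc1ccc([C:4]#[N+:9][S-:7])cc1.CO[C:5]#[CH:3]>>CO[c:5]1[c:4](-c2ccc(Cl)cc2)[n:9][s:7][cH:3]1`.

What has to happen to get from left to right? Walk round the ring of the product: C5, C4, N9, S7, C3 and back to C5. That is a ring of five atoms, an isothiazole, and every atom of both molecules stays in the product. Which connections are new? Two bonds form, C4-C5 and S7-C3. Each end of the chain C4, N9, S7 picks up one end of the alkyne. Which end goes where? The carbon with the methoxy group meets the carbon with the aryl ring, and the carbon with the hydrogen meets sulfur. So in the product the methoxy group on C5 stands right next to the aryl ring on C4, and S7 is bonded to both N9 and C3. And the old triple bonds? C4-N9 and C5-C3, each drawn triple on the left, are ring bonds on the right. The formal charges on N9 and S7 are absent from the product as drawn.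

Each number in a solvent rests on single points at the gas-phase geometries, in electronic energy at B3LYP-D3(BJ)/def2-SVP, and is set against the gas phase; the barrier is counted from the complex of the two partners; up to 0.5 kcal/mol counts as about the same. The calculation finds a barrier of 15.8 kcal/mol in the gas phase for this step. In acetonitrile the conductor-like model raises the barrier by 1.6 kcal/mol and SMD raises it by 1.9 kcal/mol. In toluene the conductor-like model raises the barrier by 0.8 kcal/mol and SMD raises it by 1.1 kcal/mol. Acetonitrile leaves the barrier 0.8 kcal/mol above where toluene leaves it, both in the conductor-like model. Charges are IAO charges. The labelled atoms are C4, N9 and S7 of the nitrile sulfide chain and C5 and C3 of the alkyne; at them C4-C5 and S7-C3 form, while C4-N9 and C5-C3 step down in bond order. The labelled atoms bear about as much charge, whatever its sign, at the transition state as at the reactant end of the path. Of every 100 steps computed alike whose labelled atoms bear about as much charge, signs aside, at the transition state, acetonitrile in the conductor-like model lowers the barrier in 47, leaves it about the same in 35 and raises it in 18: this step is one of the 18 with the higher barrier; in SMD acetonitrile raises this step's barrier.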